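Groups on the ring, as drawn in `C[B:8](C)[C@H:3]1[CH:5]=[CH:2][CH:6]=[C:4]1c1c(F)c(F)c(F)c(F)c1F>>C[B:8](C)[C@@:4]1(c2c(F)c(F)c(F)c(F)c2F)[CH:3]=[CH:5][CH:2]=[CH:6]1`: C3 bears a dimethylboryl group through B8 and one hydrogen, and its ring neighbour C4 bears a pentafluorophenyl group and no hydrogen.

As drawn, from left to right, this step is a [1,5]-sigmatropic shift of a boryl group around a cyclopentadiene ring.

The reactant is a five-membered carbon ring that runs C3, C5, C2, C6, C4 and closes back onto C3. C3 is the one saturated ring carbon, with four single bonds: to hydrogen, to B8, to C5 and to C4. The other four ring carbons carry two double bonds: one joins C5 and C2, the other joins C6 and C4. C5, C2 and C6 each bear one hydrogen. The boron atom B8 has three single bonds, two to methyl carbons and one to C3, and no formal charge is drawn anywhere. The aryl ring on C4 has fluorine on all five of its remaining carbons.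

Between the two structures, B8-C4 forms and B8-C3 breaks. The two methyl groups stay on B8. C3-C5 rises to a double bond and C6-C2 rises to a double bond. C4-C6 drops to a single bond and C2-C5 drops to a single bond. The aryl group stays on C4 and the hydrogen stays on C3. New in the product: C4 is the saturated ring carbon, bearing both B8 and the aryl group, and C3 is a doubly bonded ring carbon with its hydrogen. The ring size is five on both sides.

Both barriers count from the reactant at its lowest located minimum, at B3LYP-D3(BJ)/def2-SVP, with geometries and harmonic frequencies of that level, as an ideal gas at 298.15 K and 1 atm; in this class one molecule passes through the saddle point. Added here are the changes in zero-point energy and thermal enthalpy and the entropy term, which is minus the temperature times the change in entropy. This reaction's barrier: 9.8 kcal/mol in electronic energy, 10.5 kcal/mol in free energy; the correction is +0.7 kcal/mol. One molecule keeps its translation and nearly all its rotation: the entropy term alone comes to +1.4 kcal/mol. Four in five of 46 counted reactions of the class show a correction from +0.3 kcal/mol to +1.2 kcal/mol, median +0.8 kcal/mol; here it lies inside that range. A margin of 0.5 kcal/mol around the electronic barrier plus 0.8 kcal/mol took in at least four in five of these reactions: keep it for a further reaction. Here: 9.8 kcal/mol plus 0.8 kcal/mol makes 10.6 kcal/mol, against 10.5 kcal/mol computed: 0.1 kcal/mol apart, inside the margin.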